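`C[CH2:1][CH2:9][C:2](=O)N(N)O`

Both reactions share one skeleton and one set of bond changes. A butanoyl chain is split into propene and a formyl compound: in the reactant H1 is bonded to C1, C1 to C9, and C9 to the carbonyl carbon C2. In the products C2-H1 is a new bond, C1-H1 and C9-C2 are lost, and C9-C1 rises to a double bond. At the saddle point the reacting atoms C1, H1, C2 and C9 form a ring of four atoms in either case. The propene fragment `C=CC` is common to the two.

What varies is the group on C2. In `C[CH2:1][CH2:9][C:2](=O)N(N)O` this carbon carries a 1-hydroxyhydrazinyl group, attached through nitrogen; in `C[CH2:1][CH2:9][CH:2]=O` it carries a hydrogen atom. The change therefore sits directly on a reacting atom, the one that receives H1 and gives up C9. The labelled reaction of the substituted member is `C[CH2:1][CH2:9][C:2](=O)N(N)O>>C[CH:1]=[CH2:9].NN(O)[CH:2]=O`, with `NN(O)C=O` as the formyl product where the parent gives `C=O`.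

Three questions are open. What does the group on C2 do to the barrier? Does it alter the two bonds at C2 at the saddle point, and does the remote C1-H1 bond respond? Does the energy of the products change with it?

On conventions, what follows is electronic energy at B3LYP-D3/TZVP in the gas phase wherever nothing else is named, with each barrier counted from the reactant as the data set optimised it on its own. The energies are the RGD1 data set's own, at B3LYP-D3/TZVP; the set assigned each saddle point to its reaction with a trained classifier and reports no path followed from any of them at a DFT level; bond orders and charges are ours, at B3LYP-D3(BJ)/def2-SVP on the data set's geometries. For the barrier the computed result is that going from the hydrogen member to the 1-hydroxyhydrazinyl member raises the barrier in electronic energy at B3LYP-D3/TZVP in the gas phase (above the reactant as the data set optimised it on its own) by 16.5 kcal/mol, from 72.3 kcal/mol to 88.8 kcal/mol.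

The transition states are taken up next, one bond at a time, and for this the bond orders are of Wiberg's kind, in the IAO basis, at B3LYP-D3(BJ)/def2-SVP on the data set's geometries. The group stands on C2. The skeletal bond at that atom is C9-C2, and the optimised structures have C9-C2 measuring 1.67 Å at the transition state of the 1-hydroxyhydrazinyl member, against C9-C2 measuring 1.70 Å at the transition state of the hydrogen member. The other bond at C2 is C2-H1. Within the substituted member, C2-H1 is further along than C9-C2 at the transition state of the 1-hydroxyhydrazinyl member; within the parent, C2-H1 is further along than C9-C2 at the transition state of the hydrogen member.

C1-H1 lies one atom further from the site of change. Here at the transition state of the 1-hydroxyhydrazinyl member, C1-H1 is further along than C9-C2, and at the transition state of the hydrogen member, C1-H1 is further along than C9-C2. As to the position of H1 between its two carbon partners, C2-H1 at the transition state of the 1-hydroxyhydrazinyl member, 1.21 Å, is shorter than C1-H1, 1.67 Å, and C1-H1 at the transition state of the hydrogen member, 1.70 Å, is longer than C2-H1, 1.23 Å.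

Setting the two saddle points side by side on the remaining descriptors, the two members are about the same in the C2-H1 distance, the C1-H1 distance, the mean share of their change in bond order that the three forming and breaking bonds have made and the synchronicity, all at the transition state. On their location between the two sides, the transition state is central in both members.

There remains the product side of the step, where the reaction energy in electronic energy at B3LYP-D3/TZVP in the gas phase (between the molecules of the two sides, each as the data set optimised it on its own) for the hydrogen member, 29.8 kcal/mol, and that for the 1-hydroxyhydrazinyl member, 29.2 kcal/mol, are about the same.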